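The frontier orbital energies of the two molecules are the place to begin, and for that the molecules need names: partner A is `C[C:5](C)=[N+:1]=[N-:8]`, which bears N1, C5 and N8, and partner B is `C[C:4](C)=[N:7]C(F)(F)F`, which bears C4 and N7. What follows is electronic energy at PBE0-D3(BJ)/def2-TZVP on geometries from B3LYP-D3(BJ)/def2-SVP in the gas phase, with each barrier counted from the complex of the two partners, wherever nothing else is named. Partner A has the HOMO of partner A at -5.4 eV at B3LYP-D3(BJ)/def2-SVP and the LUMO of partner A at -1.0 eV at B3LYP-D3(BJ)/def2-SVP. Partner B has the HOMO of partner B at -7.7 eV at B3LYP-D3(BJ)/def2-SVP and the LUMO of partner B at -1.2 eV at B3LYP-D3(BJ)/def2-SVP. Which pairing of a filled orbital with an empty one lies closer? The gap from the HOMO of partner A to the LUMO of partner B at B3LYP-D3(BJ)/def2-SVP, 4.2 eV, is smaller than the gap from the HOMO of partner B to the LUMO of partner A at B3LYP-D3(BJ)/def2-SVP, 6.7 eV.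

Drawn in full, the step is `C[C:5](C)=[N+:1]=[N-:8].C[C:4](C)=[N:7]C(F)(F)F>>C[C:5]1(C)[N:1]=[N:8][N:7](C(F)(F)F)[C:4]1(C)C`. As drawn, from left to right, this step is a 1,3-dipolar cycloaddition of a diazo compound to an imine.

Now the structures. Two bonds form, C5-C4 and N8-N7, and they close a five-membered ring of C5, N1, N8, N7 and C4. C5-N1 drops to a single bond. C4-N7 drops to a single bond as well. Two methyl groups stand on C5 and two on C4, and the trifluoromethyl group stands on N7. The new bond at C4 therefore joins two carbons that each carry a pair of methyl groups. Three questions are open. How long are the two new contacts at the transition state? Which of them has come further? Where between the two ends of the path does that point lie?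

The transition state shows C5-C4 at 2.07 Å and N8-N7 at 2.23 Å at the transition state. At the other end of the path stand a C5-C4 distance of 1.57 Å at the product end of the path and an N8-N7 distance of 1.39 Å. For a measure of progress, the bond orders are of Wiberg's kind, in the IAO basis, at B3LYP-D3(BJ)/def2-SVP. The saddle point carries C5-C4 with a bond order of 0.49 at the transition state and N8-N7 with a bond order of 0.27. In terms of progress, C5-C4 stands at 51% of its change in bond order, and N8-N7 stands at 25% of its change in bond order. As for the sequence, along the path C5-C4 changes before N8-N7, and along the path the bonds change in one stage. The carbon-nitrogen bonds of the two partners appear at this point as C5-N1 with a bond order of 1.10 at the transition state and C4-N7 with a bond order of 1.37. On average the two forming bonds stand at 38% of their change in bond order, and the transition state is early.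

How high is the climb to this point? The calculation gives a 15.9 kcal/mol barrier in electronic energy above the complex of the two partners at PBE0-D3(BJ)/def2-TZVP//B3LYP-D3(BJ)/def2-SVP in the gas phase. What does it cost to bend each partner into its shape at the saddle point? The electronic distortion energy of partner B at B3LYP-D3(BJ)/def2-SVP in the gas phase, 18.6 kcal/mol, is smaller than that of partner A, 21.9 kcal/mol. In the balance of costs and attraction, the 21.9 kcal/mol of electronic energy to distort partner A, the 18.6 kcal/mol of electronic energy to distort partner B and the electronic interaction energy of -30.3 kcal/mol between them add up to the barrier of 10.2 kcal/mol in electronic energy above the separated molecules at B3LYP-D3(BJ)/def2-SVP in the gas phase.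

Where does the step end? The path closes with a reaction energy that comes to -21.6 kcal/mol in electronic energy between the minima at the two ends of the path at PBE0-D3(BJ)/def2-TZVP//B3LYP-D3(BJ)/def2-SVP in the gas phase.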